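What becomes of the four-membered ring in this ester when it opens, and what barrier does that step carry?

Start with the groups on and next to the reacting atoms, as drawn in `COC(=O)c1ccc([C@H:4]2[CH:8]=[CH:5][O:7]2)cc1>>COC(=O)c1ccc(/[CH:4]=[CH:8]/[CH:5]=[O:7])cc1`. As drawn, from left to right, this step is a four-electron ring opening of a 2H-oxete.

The reactant holds a four-membered ring of one oxygen and three carbons. Seen from the benzene ring, the reacting atoms run C4, C8, C5, O7, and O7 closes back onto C4. C4 is the saturated ring carbon and a stereocentre: it bears one hydrogen and the benzene ring, and it is bonded to C8 and O7. That benzene ring carries a methyl ester group at the para position, opposite C4. The ester group therefore stands on none of the reacting atoms, and the aryl ring is the one substituent attached directly to the reacting set. C8 and C5 share the ring's one double bond, and each of them bears one hydrogen. C5 is also bonded to O7, which carries no further group.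

Four bonds change between these atoms. O7-C4 breaks. O7-C5 rises to a double bond. C8-C4 rises to a double bond. C5-C8 drops to a single bond.

The product, `COC(=O)c1ccc(/[CH:4]=[CH:8]/[CH:5]=[O:7])cc1`, is an open chain. C5 now bears a carbonyl oxygen as an aldehyde group, and the new double bond C8-C4 has the aryl ring on C4 and the aldehyde carbon on C8, trans as drawn. C4 is a stereocentre in the reactant and none in the product.

On geometries from B3LYP-D3(BJ)/def2-SVP throughout: electronic energies in the gas phase, with barriers from the reactant at its lowest located minimum. The barrier of this step: 17.4 kcal/mol at B3LYP-D3(BJ)/def2-SVP; 15.2 kcal/mol at B3LYP-D3(BJ)/def2-TZVP; the move, -2.2 kcal/mol. Its class, 206 steps computed alike, has a median of -1.8 kcal/mol for that change, with eight of ten from -2.4 kcal/mol to -1.3 kcal/mol: this step lies inside that span. A next step of this class computed alike: its barrier at B3LYP-D3(BJ)/def2-SVP plus the class's median, give or take 0.6 kcal/mol, is what to expect at B3LYP-D3(BJ)/def2-TZVP: it held in eight of ten or more of these steps. Held against this step: the sum, 15.6 kcal/mol, lies 0.4 kcal/mol from the barrier at B3LYP-D3(BJ)/def2-TZVP, 15.2 kcal/mol: inside the allowance.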